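Two bonds have to be made and two broken in `C=[CH:2][O:4]C.C=[CH:3]N>>C[OH:4].C=[CH:2][C:3](=C)N`: C2-C3 and O4-H3 form, while C3-H3 and C2-O4 break. On the left, `C=[CH:2][O:4]C` holds C2 as a carbon with one hydrogen, doubly bonded to a methylene end and singly bonded to O4, and O4 carries a methyl group. In `C=[CH:3]N`, C3 is doubly bonded to a methylene end and carries an amino group and H3. H3 is the atom that changes partners: it leaves C3 and ends on O4. O4 leaves C2 and takes its methyl group along, and the result is `C[OH:4]`. C2 and C3 are joined by a single bond in `C=[CH:2][C:3](=C)N`, where each keeps its double bond to a methylene end and C3 keeps the amino group. These two double bonds are present on both sides of the equation, and neither appears among the bonds that change. The reacting atoms C2, C3, H3 and O4 form a ring of four atoms at the transition state, with each of the four changing bonds as one side of that ring.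

For the path from the reactant end onward, the level is B3LYP-D3(BJ)/def2-SVP in the gas phase and the energies are given in electronic energy, unless something else is named; a barrier is counted from the complex of the two partners. By bond order is meant the Wiberg bond order in the IAO basis, by charge the IAO charge. Along that path, the atoms to look at are C2 and C3, the pair that shares no bond on the left of the equation. 50% into the stretch of the path in which the bonds change, the electronic energy at B3LYP-D3(BJ)/def2-SVP in the gas phase stands at 88.7 kcal/mol above the complex of the two partners; C2-C3 is 1.73 Å long (bond order 0.63), O4-H3 is 1.60 Å long (0.12), C3-H3 is 1.14 Å long (0.65), C2-O4 is 1.60 Å long (0.76).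

Where does the transition state lie? The transition state comes at 58% of the stretch of the path in which the bonds change. Judged by how far the bond changes have come at the transition state, 50% on average (under 40% early, over 60% late), the transition state is central; the per cent of the stretch says where it lies on the way, which is another measure. At that saddle point, which has come further: the new bond C2-C3, or O4-H3 and C2-O4? At the transition state, C2-C3 is further along than O4-H3, and at the transition state, C2-C3 is further along than C2-O4. How high is the climb? The calculation gives a barrier in electronic energy above the complex of the two partners at B3LYP-D3(BJ)/def2-SVP in the gas phase that comes to 93.2 kcal/mol, with a barrier in electronic energy above the complex of the two partners at ωB97M-V/def2-TZVP//B3LYP-D3(BJ)/def2-SVP in the gas phase that comes to 97.9 kcal/mol beside it.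

Do the four bonds change together or one after the other? Along the path C2-C3 changes before O4-H3, and along the path C2-C3 changes before C2-O4. Along the path C3-H3 lags behind C2-C3, and along the path C3-H3 and O4-H3 change together. The path runs in one stage. Each bond also has its own mark on the path. C2-C3 reaches half of its change at 42% of the stretch of the path in which the bonds change, and C3-H3 reaches half of its change at 58% of that stretch. O4-H3 reaches half of its change at 62% of that stretch, and C2-O4 reaches half of its change at 63% of that stretch.

The atom to look at next is H3, between C3 and O4. 76% into the stretch of the path in which the bonds change, the electronic energy at B3LYP-D3(BJ)/def2-SVP in the gas phase stands at 60.0 kcal/mol above the complex of the two partners; C2-C3 is 1.63 Å long (bond order 0.93), O4-H3 is 0.98 Å long (0.77), C3-H3 is 1.86 Å long (0.05), C2-O4 is 1.74 Å long (0.35). The point at 76% of that stretch is not the path's end: its energy stands 64.6 kcal/mol above the minimum at the product end of the path. The step has a reaction energy in electronic energy between the minima at the two ends of the path at B3LYP-D3(BJ)/def2-SVP in the gas phase that comes to -4.6 kcal/mol.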